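Seeing only the structures, the forecaster would look first at the sulfur atom and at the carbon bearing the chlorine in `C[S:7]Cc1c(F)c(F)c(F)c(F)c1F.C[CH2:4][Cl:5]>>C[S@+:7](Cc1c(F)c(F)c(F)c(F)c1F)[CH2:4]C.[Cl-:5]`.

As drawn, from left to right, this step is a bimolecular alkylation of a sulfide by an alkyl halide to a sulfonium salt.

Partner A is `C[S:7]Cc1c(F)c(F)c(F)c(F)c1F`, which bears S7, and partner B is `C[CH2:4][Cl:5]`, which bears C4 and Cl5. In partner A the sulfur joins a methyl group to a methylene, and that methylene carries a benzene ring with five fluorine atoms. Partner B is a two-carbon chain with Cl5 on C4. The drawing has S7-C4 forming and C4-Cl5 breaking, and it ends with a sulfur atom that bears three carbon groups and a positive charge, beside a free chloride.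

The forecaster reasoned that S7 would attack C4 from the side opposite Cl5. The forecaster judged that the sulfur would be only a moderate nucleophile. It reasoned that the five ring fluorines would pull through the methylene and leave the sulfur lone pairs less available. The forecaster thought that the methyl group beside C4 would matter little and that chloride would be a decent leaving group. The forecaster inferred a figure for the barrier from these points. The forecaster pictured C4 as roughly trigonal at the transition state, with S7 and Cl5 on one axis. It expected C4-Cl5 to be stretched beyond its normal length. The forecaster reasoned that S7-C4 would still be long at that point, since a large sulfur would make a long bond even in the product. The forecaster expected bond making and bond breaking to be comparably advanced, and it concluded that the transition state would sit in the middle of the path.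

Unless something else is named, an energy here is an enthalpy at B3LYP-D3(BJ)/ma-def2-SVP (with p functions on hydrogen) in a conductor-like polarizable continuum model of acetonitrile, and a barrier is counted from the separated molecules; the geometries were optimised in that medium too. The path has a single stage, and the saddle point on it carries a single imaginary frequency of 366i cm-1. Reaching that saddle point takes a barrier in enthalpy above the separated molecules at B3LYP-D3(BJ)/ma-def2-SVP (with p functions on hydrogen) in a conductor-like polarizable continuum model of acetonitrile that comes to 14.5 kcal/mol. The blind forecast of 27.0 kcal/mol for the barrier in enthalpy above the separated molecules at B3LYP-D3(BJ)/ma-def2-SVP (with p functions on hydrogen) in a conductor-like polarizable continuum model of acetonitrile came out 12.5 kcal/mol too high.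

How far does the chlorine side stretch on the way up? Along that side the path runs from C4-Cl5 measuring 1.84 Å at the reactant end of the path to C4-Cl5 measuring 2.46 Å at the transition state. The forecast of 2.35 Å for C4-Cl5 came out 0.11 Å too short, which counts as a hit. The sulfur side pairs S7-C4 measuring 1.83 Å at the product end of the path with S7-C4 measuring 2.52 Å at the transition state. The forecast of 2.45 Å for S7-C4 came out 0.07 Å too short, which counts as a hit. The three reacting atoms make an angle S7-C4-Cl5 of 160° at the transition state.

What do the frontier orbitals of the separated molecules offer? One pairing sets the HOMO of partner A at -6.5 eV opposite the LUMO of partner B at 0.1 eV. The other sets the HOMO of partner B at -8.3 eV opposite the LUMO of partner A at -1.4 eV. The gap from the HOMO of partner B to the LUMO of partner A, 7.0 eV, is larger than the gap from the HOMO of partner A to the LUMO of partner B, 6.6 eV.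

And how does the charge move? Charges are IAO charges and bond orders are Wiberg bond orders in the IAO basis. The calculation places -0.19 e on Cl5 at the reactant end of the path and -0.69 e on Cl5 at the transition state. For sulfur the corresponding pair is 0.06 e on S7 at the reactant end of the path and 0.27 e on S7 at the transition state. At carbon the pair is -0.18 e on C4 at the reactant end of the path and -0.08 e on C4 at the transition state. Between the molecules, partner A has given up 0.30 e of charge at the transition state, and partner B has taken up 0.30 e of charge at the transition state.

The remaining question is where the bonds stand at the saddle point. The optimised structure has S7-C4 with a bond order of 0.37 at the transition state and C4-Cl5 with a bond order of 0.40. In terms of progress, S7-C4 stands at 39% of its change in bond order, and C4-Cl5 stands at 59% of its change in bond order. The two forming and breaking bonds have made 49% of their change in bond order on average. How is the imaginary mode divided? Here S7-C4 makes up 50% of the stretching of the two forming and breaking bonds in the imaginary mode, and C4-Cl5 makes up 50% of the stretching of the two forming and breaking bonds in the imaginary mode. The blind forecast that the transition state would be central holds: the saddle point is central. On the same geometries the more reliable ωB97M-V/def2-TZVP puts this step's barrier 8.7 kcal/mol higher than B3LYP-D3(BJ)/ma-def2-SVP does.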